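Which groups sit on and next to the reacting atoms of `CCC[C:2](=[CH2:1])[CH2:8][O:9][S@:7](C)=O`? C2 is an alkene carbon that carries a propyl chain, a double bond to the methylene end C1, and a single bond to the methylene carbon C8. C1 has no partner beyond C2 and its two hydrogens. C8 is bonded to O9, and O9 to the sulfur S7. Besides O9, S7 holds a methyl group and a doubly bonded oxygen, three neighbours in all.

What stands on the other side? The product is `CCC[C:2]([CH2:1][S@@:7](C)(=O)=[O:9])=[CH2:8]`.

As drawn, from left to right, this step is a [2,3] rearrangement of an allyl sulfinate to an allyl sulfone.

What surrounds the sulfur in this molecule? S7 has four neighbours: C1, the methyl carbon, O9 and the second oxygen. C1 is a methylene carbon between S7 and C2. C8 is a methylene end, with C2 and two hydrogens as its partners.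

Which bonds are new and which are gone? C1-S7 is the new bond, and it joins the sulfur to carbon. C8-O9 breaks. C1-C2 drops to a single bond. C2-C8 rises to a double bond. O9-S7 rises to a double bond.

Each reaction energy is taken between the reactant and the product, each at its lowest located minimum; electronic energies in the gas phase are used throughout; only the level of the energy changes: the geometries are those of B3LYP-D3(BJ)/def2-SVP.

For this step the calculation gives a reaction energy of -10.0 kcal/mol at M06-2X/def2-TZVP and of -11.8 kcal/mol at ωB97M-V/def2-TZVP, a shift of -1.8 kcal/mol.

Among the 97 steps counted for this class, the median shift is -2.1 kcal/mol and eight of ten fall between -2.4 kcal/mol and -1.8 kcal/mol; among those counted, this step lies at the upper end of that span.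

For a further step in this class, the class's rule gives its reaction energy at ωB97M-V/def2-TZVP as the one at M06-2X/def2-TZVP less 2.1 kcal/mol, allowing 0.3 kcal/mol (how far the span above reaches from its median); the margin is on the shift between the two levels alone, not on how accurate either level is.

On this step: -10.0 kcal/mol less 2.1 kcal/mol gives -12.1 kcal/mol, against -11.8 kcal/mol at ωB97M-V/def2-TZVP; the difference, 0.3 kcal/mol, is inside the margin.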